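Shown two structures and nothing more, the forecaster pictured the ring of one molecule and the triple bond of the other as the parts that meet. The step as drawn is `C[c:4]1[cH:6][cH:8]c(=O)o[cH:7]1.CC(=O)[C:3]#[CH:9]>>CC(=O)[C:3]1=[CH:9][C@H:8]2C(=O)O[C@@H:7]1[C:4](C)=[CH:6]2`. The step drawn here, read from left to right, is a Diels-Alder reaction of a 2-pyrone with an alkyne. Partner A is `C[c:4]1[cH:6][cH:8]c(=O)o[cH:7]1`, which bears C4, C6, C7 and C8, and partner B is `[CH:9]#[C:3]C(C)=O`, which bears C3 and C9.

In partner A the ring oxygen stands between the carbonyl carbon and C7. C7 is joined to C4, which bears the methyl group; C4 is joined to C6, and C6 to C8, which closes the ring at the carbonyl carbon. Partner B has no ring: its triple bond lies between C3, which bears the acetyl group, and the terminal carbon C9, which carries a hydrogen. Two bonds form, C8-C9 and C7-C3, and the lactone unit stands in the product as a bridge between C7 and C8. In the drawn product C6-C4 rises to a double bond, while C8-C6 and C4-C7 drop to single bonds. C3 and C9 are joined by a double bond in the product.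

The forecaster reasoned that the acetyl group would make C9 the more electron-poor alkyne carbon. The forecaster expected C8-C9 to be the shorter forming bond and C7-C3 the longer one, since it thought the two carbons of C7-C3 less complementary. The forecaster argued that the linear alkyne unit would have to bend considerably. It reasoned that the pyrone ring would have to give up some of its stabilization as well. The forecaster assumed that counting free energy from a complex of the two partners would add an entropic cost. It judged that all of this would go into the barrier. The forecaster concluded that partial bond formation at both ends would place the transition state in the central region of the path.

The calculation now takes over, and the level is ωB97M-V/def2-TZVP//B3LYP-D3(BJ)/def2-SVP in the gas phase and the energies are given in free energy (low modes after Grimme, 1 atm), unless something else is named; a barrier is counted from the complex of the two partners. For this step it arrives at a barrier of 26.5 kcal/mol in free energy (low modes after Grimme, 1 atm) above the complex of the two partners at ωB97M-V/def2-TZVP//B3LYP-D3(BJ)/def2-SVP in the gas phase. The blind forecast of 29.5 kcal/mol for the barrier in free energy (low modes after Grimme, 1 atm) above the complex of the two partners at ωB97M-V/def2-TZVP//B3LYP-D3(BJ)/def2-SVP in the gas phase lies 3.0 kcal/mol over the calculated value. The path then runs on to the product, with a reaction energy in free energy (low modes after Grimme, 1 atm) between the minima at the two ends of the path at ωB97M-V/def2-TZVP//B3LYP-D3(BJ)/def2-SVP in the gas phase that comes to -33.9 kcal/mol. Among the frontier orbitals of the separate partners, the gap from the HOMO of partner B to the LUMO of partner A at B3LYP-D3(BJ)/def2-SVP, 5.6 eV, is larger than the gap from the HOMO of partner A to the LUMO of partner B at B3LYP-D3(BJ)/def2-SVP, 4.7 eV. The saddle point of the step carries a single imaginary frequency of 463i cm-1, and along the path the bonds change in one stage.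

The geometry of that point comes next. The optimised structure has C8-C9 measuring 2.13 Å at the transition state. The forecast of 2.15 Å for C8-C9 is 0.02 Å longer than the calculated value and counts as a hit. At the other end of the alkyne, the same structure shows C7-C3 measuring 2.30 Å. The forecast of 2.45 Å for C7-C3 is 0.15 Å longer than the calculated value and counts as a hit. For scale, the path ends with C8-C9 measuring 1.52 Å at the product end of the path and C7-C3 measuring 1.52 Å.

A second gauge of the saddle point is needed here, and by bond order is meant the Wiberg bond order in the IAO basis, by charge the IAO charge, at B3LYP-D3(BJ)/def2-SVP. Within the ring the saddle point shows a C6-C4 bond order of 1.44 at the transition state, a C8-C6 bond order of 1.35 and a C4-C7 bond order of 1.36. The alkyne unit has a C9-C3 bond order of 2.40. Between the two molecules, partner A has given up 0.11 e of charge at the transition state, and partner B has taken up 0.11 e of charge at the transition state. The forming bonds stand at a C8-C9 bond order of 0.39 at the transition state and a C7-C3 bond order of 0.28. C8-C9 has covered 39% of the way to its product bond order, and C7-C3 has covered 29% of the way to its product bond order. For the pair, the two forming bonds have made 34% of their change in bond order on average, with a synchronicity of 0.85 at the transition state. The blind forecast that the transition state would be central does not hold: this is an early transition state.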